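The forecaster thought first of a saturated carbon migrating within one molecule. We have `N=[C:6]=[N:1][NH:9][CH2:7][CH2:3]O` on the left of the board and `[H]/N=[C:6](\[N:1]=[NH+:9]/[CH2-:7])[CH2:3]O` on the right. Reading off the drawings: C3 is the carbon that carries the hydroxyl group, C7 is the methylene carbon beside it, and C6 is the carbon between two nitrogens at the other end of the chain. C3-C7 breaks and C3-C6 forms. Between the two ends stand N9 and N1, which stay joined throughout. In the product as drawn, C7 bears a formal negative charge and N9 a formal positive one.

Let us retell the reasoning that came from the structures alone. The forecaster pictured C3 bridging C7 and C6 at the saddle point, with both carbon-carbon bonds expected to be partly made. It reasoned that the hydroxyl group on C3 would do nothing useful for the migration. The forecaster argued, mistakenly, that the departure would leave C7 as a bare carbanion, supported only by the positive nitrogen next to it; the drawn product is in fact an azomethine imine, whose negative charge is delocalised onto N1 and the other nitrogen on C6. On the forecaster's mistaken premise, the isolated molecule would have no relief for that separation of charge. The forecaster concluded that the product should lie well above the reactant, and that the saddle point should therefore come late and look like the product. On the geometry, the forecaster expected the forming bond to be already fairly short and the breaking bond to be stretched well past a normal single bond. The forecaster reasoned that moving a saturated carbon in this way would cost a great deal of energy, and that the unfavourable product would push the cost up further.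

Now we go to the optimised structures, and we take geometry before energy. We begin with the bond that has to go. The chain starts with a C3-C7 distance of 1.54 Å at the reactant end of the path, and the saddle point has a C3-C7 distance of 2.20 Å at the transition state. The forecast of 2.20 Å for C3-C7 is exactly the calculated value and counts as a hit. Next we look at the contact between the migrating carbon and its new partner. Here the saddle point has a C3-C6 distance of 2.09 Å, and the finished bond shows a C3-C6 distance of 1.53 Å at the product end of the path. On this second distance, the blind forecast of 2.00 Å for C3-C6 at the transition state is 0.09 Å shorter than the calculated value and counts as a hit.

Lengths alone do not tell us how much bonding is left or made, so we turn to bond orders. A word on definitions: bond orders are Wiberg bond orders in the IAO basis and charges are IAO charges, at B3LYP-D3(BJ)/def2-SVP. At the top of the path we find a bond order of 0.42 for C3-C6 at the transition state and a bond order of 0.41 for C3-C7. The chain between the two carbons takes part as well, with a bond order of 1.31 for C7-N9 and a bond order of 1.50 for N1-C6. Counted as progress, C3-C6 has covered 44% of the way to its product bond order, while C3-C7 has covered 59% of the way to its product bond order. And on average the two forming and breaking bonds stand at 51% of their change in bond order. As to where the saddle point stands on the path, the blind forecast that the transition state would be late does not hold: the saddle point is central.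

What remains is the energy. Our convention on the board: barriers are counted from the minimum at the reactant end of the path; unless something else is named they are given in electronic energy, in the gas phase, at ωB97M-V/def2-TZVP//B3LYP-D3(BJ)/def2-SVP. For the two ends, we have a reaction energy in electronic energy between the minima at the two ends of the path at ωB97M-V/def2-TZVP//B3LYP-D3(BJ)/def2-SVP in the gas phase that comes to 17.4 kcal/mol. Then the climb itself. Two other functionals come ahead of our reference, and we write them down one by one. One gives a 59.9 kcal/mol barrier in electronic energy above the minimum at the reactant end of the path at B3LYP-D3(BJ)/def2-SVP in the gas phase. Another gives a 63.4 kcal/mol barrier in electronic energy above the minimum at the reactant end of the path at M06-2X/def2-TZVP//B3LYP-D3(BJ)/def2-SVP in the gas phase. Our reference method yields a 62.6 kcal/mol barrier in electronic energy above the minimum at the reactant end of the path at ωB97M-V/def2-TZVP//B3LYP-D3(BJ)/def2-SVP in the gas phase. Set against that number, the blind forecast of 75.0 kcal/mol for the barrier in electronic energy above the minimum at the reactant end of the path at ωB97M-V/def2-TZVP//B3LYP-D3(BJ)/def2-SVP in the gas phase lies 12.4 kcal/mol over the calculated value.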